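What the forecaster had in front of it were the drawn structures, the bonds that change, the level and the medium; what it lacked was any number from the calculation. The step as drawn is `C/[C:3](c1ccccc1)=[S+:5]\[O-:7].FC(F)(F)[C:6]#[CH:1]>>C[C@:3]1(c2ccccc2)[S:5][O:7][CH:1]=[C:6]1C(F)(F)F`. Two molecules go in and one ring comes out. The step drawn here, read from left to right, is a 1,3-dipolar cycloaddition of a sulfine (a thiocarbonyl oxide) to an alkyne. Partner A is `C/[C:3](=[S+:5]\[O-:7])c1ccccc1`, which bears C3, S5 and O7, and partner B is `[CH:1]#[C:6]C(F)(F)F`, which bears C1 and C6.

Start with what anyone can read off the drawing. In partner A, C3 carries a methyl group and a phenyl group and is double-bonded to S5. S5 has a formal plus charge and is bonded to O7, which has a formal minus charge. Partner B is a terminal alkyne: C1 holds the hydrogen, C6 holds the trifluoromethyl group, and a triple bond joins them. Two bonds form, C3-C6 and O7-C1. The product ring has five atoms, running C3, S5, O7, C1, C6 and back to C3. C3-S5 drops to a single bond, C1 and C6 end up joined by a double bond, and C3 ends up carrying four groups: methyl, phenyl, S5 and C6.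

The forecaster reasoned that O7 would be the electron-rich end of the dipole. It reasoned that C1 would be the place where a nucleophile adds, because negative character would then sit on C6 next to the trifluoromethyl group. One would then expect a tight O7-C1 contact at the transition state. The forecaster expected C3-C6 to stay long, with a weaker electronic drive at that contact. For the barrier, the forecaster thought that the phenyl conjugation at C3 would cost something, and the pairing of this alkyne with the oxygen end should keep the step workable. The forecaster concluded that the transition state would be central, because the forming bonds would still be long and the triple bond only partly rehybridized.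

Now the structure the calculation actually optimised. The path runs in one stage, and its saddle point has a single imaginary frequency of 414i cm-1. The carbon end of the new ring comes first to hand, with a C3-C6 distance of 2.41 Å at the transition state. The forecast of 2.45 Å for C3-C6 came out 0.04 Å too long, which counts as a hit. At the oxygen end the optimised structure has an O7-C1 distance of 1.98 Å, and the forecast of 2.05 Å for O7-C1 came out 0.07 Å too long, which counts as a hit. For scale, the finished ring has a C3-C6 distance of 1.53 Å at the product end of the path and an O7-C1 distance of 1.34 Å.

Distances alone leave open how far the bonding has moved, and for that a chemist wants bond orders. Here by bond order is meant the Wiberg bond order in the IAO basis, by charge the IAO charge, at B3LYP-D3(BJ)/def2-SVP. The bond order of C3-C6 at the transition state, 0.24, is smaller than that of O7-C1, 0.38. The bonds inside the two partners stand at a bond order of 1.30 for C3-S5 at the transition state, a bond order of 2.45 for C6-C1 and a bond order of 1.11 for S5-O7. C3-C6 has made 25% of its change in bond order, and O7-C1 has made 32% of its change in bond order. The two forming bonds have made 28% of their change in bond order on average, with a synchronicity of 0.86 at the transition state. The blind forecast that the transition state would be central does not hold: the transition state is early.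

Which way does charge move between the two molecules on the way up? Partner A has given up 0.09 e of charge at the transition state, and partner B has taken up 0.09 e of charge at the transition state. On the orbital side, the gap from the HOMO of partner A to the LUMO of partner B at B3LYP-D3(BJ)/def2-SVP, 5.8 eV, is smaller than the gap from the HOMO of partner B to the LUMO of partner A at B3LYP-D3(BJ)/def2-SVP, 6.5 eV.

That leaves the energy, the figure a bench chemist asks about. What follows is electronic energy at ωB97M-V/def2-TZVP on geometries from B3LYP-D3(BJ)/def2-SVP in the gas phase wherever nothing else is named, with each barrier counted from the separated molecules. Closing the ring comes with a reaction energy of -54.1 kcal/mol in electronic energy between the separate, relaxed molecules of the two sides at ωB97M-V/def2-TZVP//B3LYP-D3(BJ)/def2-SVP in the gas phase. What does it cost to bend the two molecules into shape for the saddle point? The 11.5 kcal/mol of electronic energy to distort partner A, the 11.9 kcal/mol of electronic energy to distort partner B and the electronic interaction energy of -16.7 kcal/mol between them add up to the barrier of 6.7 kcal/mol in electronic energy above the separated molecules at B3LYP-D3(BJ)/def2-SVP in the gas phase. Split between the partners, the electronic distortion energy of partner A at B3LYP-D3(BJ)/def2-SVP in the gas phase, 11.5 kcal/mol, and that of partner B, 11.9 kcal/mol, are about the same. The height of the climb depends on the method used, so all the methods belong on the page. On the geometries optimised at B3LYP-D3(BJ)/def2-SVP, the saddle point's and those of the minima on both sides, the barrier in electronic energy above the separated molecules in the gas phase comes to 6.7 kcal/mol at B3LYP-D3(BJ)/def2-SVP, 6.7 kcal/mol at B3LYP-D3(BJ)/6-31G(d), 12.0 kcal/mol at M06-2X/6-311+G(d,p), 15.3 kcal/mol at PBE0-D3(BJ)/def2-TZVP and 17.2 kcal/mol at ωB97M-V/def2-TZVP. The blind forecast of 22.0 kcal/mol for the barrier in electronic energy above the separated molecules at ωB97M-V/def2-TZVP//B3LYP-D3(BJ)/def2-SVP in the gas phase came out 4.8 kcal/mol too high.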